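The forecaster saw the drawn structures, the bonds that change, and nothing of the calculation. The reactants are formaldehyde, `[O:6]=[CH2:7]`, and a primary amine, `C=[C:8](C)[C:5](C)(CC)[NH2:1]`. In the amine the quaternary carbon C5 bears the amino group, a methyl group, an ethyl group and the alkenyl carbon C8. The products are an imine, `[H]/[N:1]=[C:5](\C)CC`, and an alcohol, `C=[C:8](C)[CH2:7][OH:6]`. Setting the two sides next to each other shows what must change. C7-C8 forms and O6-H1 forms. C8-C5 breaks and H1-N1 breaks. C5-N1 rises to a double bond, and C7-O6 drops to a single bond. The reacting atoms N1, H1, O6, C7, C8 and C5 form a ring of six atoms at the transition state.

The forecaster reasoned that the double bond of the alkenyl group would take no part in the cyclic electron flow. It reasoned that a strong bond between C5 and an unsaturated carbon would therefore have to be cleaved directly, and that this would make the step demanding. The forecaster judged that handing over an alkenyl group with carbanion character should be poor without a surrounding medium. On the other side, the forecaster argued that the lone pair on nitrogen would push C8 out and that formaldehyde should be a good, open electrophile. It thought that the compact arrangement would bring the energy down somewhat, and it expected a high barrier all the same. For the hydrogen, the forecaster reasoned that O6 would take on alkoxide character as the new carbon-carbon bond grows. It thought that the amine hydrogen would be only weakly acidic until iminium character develops at nitrogen. The forecaster concluded that H1 should sit about equally distant from N1 and O6, a shade closer to the oxygen. The forecaster assumed a nearly balanced reaction energy, and from that and from the position of the hydrogen it expected a central transition state.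

The RGD1 data set gives the saddle point and the energies: electronic energies at B3LYP-D3/TZVP in the gas phase, each side as the set optimised it, each molecule on its own. Ours, on the set's geometries, are the bond orders (Wiberg, IAO basis) and the IAO charges, at B3LYP-D3(BJ)/def2-SVP. The set assigned the saddle point to this reaction with a trained classifier, and it reports no path followed from it at a DFT level.

The geometry of the six-membered ring comes before the energies, and the hydrogen is the place to begin. On the nitrogen side, the optimised saddle point has H1-N1 at 1.05 Å at the transition state. For this bond, the forecast of 1.28 Å for H1-N1 was 0.23 Å too long. Toward the oxygen, the same structure shows O6-H1 at 1.64 Å. The forecast of 1.25 Å for O6-H1 was 0.39 Å too short. The two carbon-carbon contacts of the ring appear as C7-C8 at 1.95 Å and C8-C5 at 2.22 Å.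

The bond orders describe the same picture in another measure. Among the forming bonds, the bond order of C7-C8 at the transition state, 0.52, is larger than that of O6-H1, 0.14. Among the breaking bonds, the bond order of C8-C5 at the transition state, 0.36, is smaller than that of H1-N1, 0.76. The two bonds that only change their order show a bond order of 1.38 for C5-N1 at the transition state and a bond order of 1.46 for C7-O6. Expressed as shares of each bond's change, C7-C8 has made 52% of its change in bond order, and C8-C5 has made 62% of its change in bond order. For the two bonds to hydrogen, O6-H1 has made 16% of its change in bond order, and H1-N1 has made 18% of its change in bond order. Over the whole ring, on average the four forming and breaking bonds stand at 37% of their change in bond order. As to where the saddle point lies between the two sides, the blind forecast that the transition state would be central does not hold: this is an early transition state.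

The energies remain. Between reactants and products the calculation finds a reaction energy that comes to -3.7 kcal/mol. At this level the reaction is somewhat more downhill than the near balance that the forecaster assumed. The back reaction has a reverse barrier of 47.5 kcal/mol above the separate products. In the forward direction the saddle point stands at a barrier above the separate reactants that comes to 43.8 kcal/mol. On that height, the blind forecast of 50.0 kcal/mol for the barrier was 6.2 kcal/mol too high. A second calculation, at the more reliable ωB97M-V/def2-TZVP//B3LYP-D3(BJ)/def2-SVP and with each molecule at its lowest located minimum, gives this step a forward barrier of 51.6 kcal/mol.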